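Start with what is on the page: `CCOC(=O)[C:3]([CH2:7][O:5][CH:4]=[CH2:8])=[CH2:2]`. The ester group sits on C3. Besides that group, C3 carries the methylene end C2, joined to it by a double bond, and C7, a methylene that leads to the ether oxygen O5. On the other side of O5 stands a vinyl group, with C4 double-bonded to C8. Neither C2 nor C8 carries any group, and C4 and C7 hold only hydrogens beyond the atoms of the chain. Six atoms make up that chain: C2, C3, C7, O5, C4 and C8, with C2 and C8 as its two ends.

The change as drawn is `CCOC(=O)[C:3]([CH2:7][O:5][CH:4]=[CH2:8])=[CH2:2]>>CCOC(=O)[C:3](=[CH2:7])[CH2:2][CH2:8][CH:4]=[O:5]`. C8-C2 forms and O5-C7 breaks. C4-O5 rises to a double bond and C3-C7 rises to a double bond, while C8-C4 drops to a single bond and C3-C2 drops to a single bond. O5 ends up in an aldehyde group on C4, and the ester group stays on C3, now beside the new methylene end C7.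

The fork here lies in the shape and not in the bonds: two rival paths make and break exactly these bonds, and they go by the names chair and boat. On each path the reacting atoms form a ring of six atoms at the saddle point. On the chair path those atoms lie roughly as in the chair form of cyclohexane, and on the boat path roughly as in its boat form.

The forecaster reasoned that the boat form would force the two three-atom halves to lie eclipsed. That eclipsing and the contact at the flagpole positions should be the main penalty of the boat. The forecaster thought that the ester group on C3 would do little to tell chair from boat and would lower both barriers roughly equally. The forecaster argued that with no ring and no groups at the ends of the chain the preference of the parent system would carry over. The forecaster expected that the chair path would have the lower barrier with a gap typical of an open-chain allyl vinyl ether.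

Energies are given in electronic energy at ωB97M-V/def2-TZVP//B3LYP-D3(BJ)/def2-SVP in the gas phase, unless something else is named, and a barrier is counted from the reactant at its lowest located minimum. As to the two barriers, the blind forecast that the chair path would have the lower barrier holds: the barrier in electronic energy above the reactant at its lowest located minimum at ωB97M-V/def2-TZVP//B3LYP-D3(BJ)/def2-SVP in the gas phase on the boat path, 35.3 kcal/mol, is higher than that on the chair path, 29.7 kcal/mol. The blind forecast of 4.5 kcal/mol for the gap by which the chair path would lie below the other, both barriers taken in electronic energy above the reactant at its lowest located minimum at ωB97M-V/def2-TZVP//B3LYP-D3(BJ)/def2-SVP in the gas phase, came out 1.1 kcal/mol too small, which counts as a hit.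

In the calculation, the chair path is favoured over the boat path, of the paths computed, and the barrier in electronic energy above the reactant at its lowest located minimum at ωB97M-V/def2-TZVP//B3LYP-D3(BJ)/def2-SVP in the gas phase of the chair path lies 5.6 kcal/mol below that of the boat path. For the same two saddle points, the barrier in electronic energy above the reactant at its lowest located minimum at B3LYP-D3(BJ)/def2-SVP in the gas phase on the boat path, 30.8 kcal/mol, is higher than that on the chair path, 26.2 kcal/mol. Both paths end at the same product, `C=C(CCC=O)C(=O)OCC`, and the reaction energy in electronic energy between the separate, relaxed molecules of the two sides at ωB97M-V/def2-TZVP//B3LYP-D3(BJ)/def2-SVP in the gas phase on the boat path, -18.3 kcal/mol, and that on the chair path, -18.3 kcal/mol, are about the same.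

Now for the saddle points themselves, and for them the bond orders are of Wiberg's kind, in the IAO basis, at B3LYP-D3(BJ)/def2-SVP. The transition state is central in both paths, and the two paths are about the same in the share of its change in bond order that C8-C2 has made and the share of its change in bond order that O5-C7 has made, all at the transition state.

That leaves the distances in the two structures. The chair saddle point has lengths of 2.22 Å for C8-C2 and 1.81 Å for O5-C7 at the chair transition state. The boat saddle point shows lengths of 2.28 Å for C8-C2 and 1.86 Å for O5-C7 at the boat transition state. On the forming bond, C8-C2 at the boat transition state, 2.28 Å, is longer than that bond at the chair transition state, 2.22 Å. On the breaking bond, O5-C7 at the boat transition state, 1.86 Å, is longer than that bond at the chair transition state, 1.81 Å.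

Does the C8-C2 distance at the transition state go along with the barrier here?

In this pair the lower barrier in electronic energy above the reactant at its lowest located minimum at ωB97M-V/def2-TZVP//B3LYP-D3(BJ)/def2-SVP in the gas phase goes with the shorter C8-C2 distance at the transition state.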